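The bonds that have to be made and broken stand in the drawing of the step: `C[N+:7]([C-:4](C1OCCO1)[CH:1]=[CH2:5])=[CH2:6]>>C[N:7]1[C:4](C2OCCO2)=[CH:1][CH2:5][CH2:6]1`. The step drawn here, read from left to right, is a 1,5-electrocyclisation of a C-vinyl azomethine ylide. One bond has to be made, C6-C5, and it joins the methylene end C6 on N7 to the methylene end C5 of the vinyl group on C4. No pair of atoms comes apart. Two double bonds of the reactant are gone: N7-C6 drops to a single bond, and C1-C5 drops to a single bond. C4-C1 rises to a double bond. The reactant is an open chain, neutral overall, with two formal charges of opposite sign: plus on N7, minus on C4. The product is a five-membered ring of four carbon atoms and one nitrogen atom, with one carbon-carbon double bond in the ring. N7 and C4 bear no formal charge on the product side. C1 carries one hydrogen atom on both sides, while C5 and C6 each carry two. N7 carries a methyl group. C4 carries a dioxolane ring, bound through the ring carbon that stands between its two oxygen atoms. A reaction energy here is the product side's energy less the reactant side's, taken between the reactant and the product, each at its lowest located minimum; geometries, harmonic frequencies and energies are all computed at B3LYP-D3(BJ)/def2-SVP in the gas phase; in this class one molecule becomes another; each species counts as an ideal gas at 1 atm, 298.15 K. A correction of +2.6 kcal/mol leads from this step's reaction energy of -39.8 kcal/mol in electronic energy to -37.2 kcal/mol in free energy. +1.3 kcal/mol is the entropy term by itself: with the count of molecules unchanged, translation carries over and rotation nearly so; zero-point energy and thermal enthalpy make up the other +1.3 kcal/mol of the correction. Taking every class together, over 14,077 computed steps in which one molecule becomes another, none larger than 26 non-hydrogen atoms, 0.0 kcal/mol is the median correction, and from -1.7 kcal/mol to +2.8 kcal/mol lie four in five; without a class to go by, the estimate is the electronic reaction energy itself, give or take 2.8 kcal/mol. +2.7 kcal/mol is the median correction of 124 counted steps of this one class; four in five of them lie from +2.1 kcal/mol to +3.2 kcal/mol; the step told here stands inside that range. Knowing the class sharpens the estimate: add 2.7 kcal/mol to the electronic reaction energy of a further step to reach the one in free energy, margin 0.6 kcal/mol, as far as that range reaches from the median; such a margin covers the correction alone and says nothing of how accurate either reaction energy is. This step by the coarser rule: -39.8 kcal/mol unchanged, against -37.2 kcal/mol from the calculation, a gap of 2.6 kcal/mol, inside that rule's margin of 2.8 kcal/mol. By the class's rule the estimate is -39.8 kcal/mol plus 2.7 kcal/mol, or -37.1 kcal/mol: a gap of 0.1 kcal/mol to the computed -37.2 kcal/mol, inside that rule's margin of 0.6 kcal/mol; here the class's rule comes nearer.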